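A: In `c1cc(-c2ncco2)cc([C:8]2=[CH:10][C:7](=[O:2])[C:6](=[O:1])[O:3]2)c1>>c1cc(-c2ncco2)cc([C:8]([CH:10]=[C:7]=[O:2])=[O:3])c1.[C-:6]#[O+:1]`, which bonds have to be made and which have to be broken?

B: Two bonds have to break, O3-C6 and C6-C7, and both of them end at C6. As drawn, from left to right, this step is a loss of carbon monoxide from a furan-2,3-dione to an alpha-oxoketene. Let us take the molecules one by one. The reactant is built on a five-membered ring with one oxygen atom in it. Going round that ring, O3 is bonded to C6 and C8, C6 to C7, C7 to C10, and C10 to C8 by a carbon-carbon double bond. C6 and C7 are neighbouring carbonyl carbons, C6 bearing O1 and C7 bearing O2. C10 carries one hydrogen. C8 carries a benzene ring, and that benzene ring has an oxazole ring at the meta position, joined through the oxazole carbon that stands between nitrogen and oxygen.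

Two molecules stand on the product side. One is carbon monoxide, made of C6 and O1, with the formal negative charge on C6 and the formal positive charge on O1. C6-O1 rises to a triple bond. The other is the open-chain alpha-oxoketene, which holds the remaining labelled atoms. In it, O3 is a carbonyl oxygen on C8, and O3-C8 rises to a double bond. C10-C8 drops to a single bond. C7-C10 rises to a double bond, and C7 stands between C10 and O2 with a double bond to each. No bond joins two atoms that stood unbonded in the reactant.

The energies are electronic, in the gas phase; both levels are run on one set of geometries, from B3LYP-D3(BJ)/def2-SVP; by reaction energy is meant the difference between the separate, relaxed molecules of the two sides. At B3LYP-D3(BJ)/def2-SVP this step's reaction energy is 21.8 kcal/mol; at B3LYP-D3(BJ)/def2-TZVP it is 15.3 kcal/mol; the shift is -6.5 kcal/mol. Among the 350 steps counted for this class, the same change of level shifts the reaction energy by -6.6 kcal/mol in the median, by -7.7 kcal/mol to -6.1 kcal/mol in eight of ten; this step is among those counted and lies inside that span. As to a further step of the class, the class's rule gives its reaction energy at B3LYP-D3(BJ)/def2-TZVP as the one at B3LYP-D3(BJ)/def2-SVP less 6.6 kcal/mol, give or take 1.1 kcal/mol, that span's farthest reach from its median; such a margin covers the move from one level to the other and says nothing of the error left at the second. On this step: 21.8 kcal/mol less 6.6 kcal/mol gives 15.2 kcal/mol; the calculation at B3LYP-D3(BJ)/def2-TZVP has 15.3 kcal/mol, a gap of 0.1 kcal/mol, inside the margin.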